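Bonds to make and break, by their labels, in `C[S@:1](=[O:5])[C@@:6]1(c2ccccc2)CCC[CH2:3]1>>C[S:1][OH:5].c1ccc([C:6]2=[CH:3]CCC2)cc1`: H3-O5 forms, while H3-C3 and C6-S1 break. The step drawn here, read from left to right, is a sulfoxide syn elimination. The starting material `C[S@](=O)C1(c2ccccc2)CCCC1` is a sulfoxide. Its sulfur, S1, carries a methyl group, the oxygen O5 and the ring carbon C6, and it is drawn as a stereocentre. C6 has a stereo mark only because of the labels and is not a stereocentre: it belongs to a five-membered carbocycle and holds S1, a phenyl group and two ring neighbours, C3 among them. C3 is a ring methylene carbon, and H3 is one of its two hydrogens. H3 passes from C3 to O5. C3-C6 rises to a double bond in the ring, and S1-O5 drops to a single bond. Two molecules come out. The alkene `[CH:3]1=[C:6](c2ccccc2)CCC1` is a phenylcyclopentene, with the phenyl group on C6 and one hydrogen left on C3. The sulfenic acid `C[S:1][OH:5]` has S1 bonded to the methyl group and O5, and O5 bonded to the former H3. Neither product carries a drawn stereocentre. The zero of every barrier is the reactant at its lowest located minimum; barriers are told in electronic energy, at B3LYP-D3(BJ)/def2-SVP; the geometries are those optimised in the gas phase, and a solvent model enters by single-point energies on them. This step has a barrier of 20.6 kcal/mol in a conductor-like polarizable continuum model of acetonitrile and one of 19.7 kcal/mol in the SMD (solvation model based on density) continuum model of acetonitrile, and the shift is -0.9 kcal/mol. Taking the 96 counted steps of the class together, the barrier shifts by a median of -0.8 kcal/mol, in eight of ten steps by -1.0 kcal/mol to -0.4 kcal/mol; this step is one of the counted; it lies within that span. Where a further step of this class comes in, to get the barrier in the SMD model of acetonitrile, take 0.8 kcal/mol off the one in the conductor-like model of acetonitrile; the margin on that is 0.4 kcal/mol (so far does the span reach from its median); such a margin leaves each model's own error aside. On the present step 20.6 kcal/mol less 0.8 kcal/mol comes out at 19.8 kcal/mol; computed in the SMD model of acetonitrile, the barrier is 19.7 kcal/mol, a distance of 0.1 kcal/mol, inside the margin; had nothing been taken off, 0.9 kcal/mol would lie between the two. On the same geometries the more reliable ωB97M-V/def2-TZVP puts this step's gas-phase barrier 14.5 kcal/mol higher than B3LYP-D3(BJ)/def2-SVP does.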